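In `[H]/N=N/[N:8](O)[CH2:1][O:9][CH:2]=C>>[O:9]=[CH2:1].[H]/N=N/[N:8](O)[CH:2]=C`, a hydroxyl group and a diazenyl group sit on N8, whose remaining neighbour is the methylene carbon C1. C1 also bears the ether oxygen O9, and O9 links it to C2, the carbon of a vinyl group that carries one hydrogen and the terminal methylene. A carbon-nitrogen bond forms, a carbon-nitrogen bond breaks, a carbon-oxygen bond breaks and a carbon-oxygen single bond becomes a double bond: this pattern the step shares with the other members of its class, steps that start from one molecule, all from two public data sets, all recomputed alike. Of a structure only the changing bonds, and which of them have an atom in common, decide on membership; 10 non-hydrogen atoms is the largest member's size. The reactant is a single open-chain molecule, and C1 is its only saturated carbon. In it, N8 and C2 stand two atoms apart, with C1 and O9 between them. C1-N8 and C2-O9 break, N8-C2 forms, and C1-O9 rises to a double bond. At the saddle point the reacting atoms N8, C1, O9 and C2 form a ring of four atoms. The one molecule gives two products. C1 and O9 end up in formaldehyde, `[CH2:1]=[O:9]`, where C1 bears two hydrogens and the double bond to O9. The other product, `[H]/N=N/[N:8](O)[CH:2]=C`, is new in the bond N8-C2: N8 now bears the vinyl group directly, and C2 has nitrogen as its neighbour in place of oxygen. Gas phase, electronic energies, barriers from the minimum at the reactant end of the path; the geometries come from B3LYP-D3(BJ)/def2-SVP. The barrier of this step: 73.1 kcal/mol at B3LYP-D3(BJ)/def2-SVP; 67.6 kcal/mol at ωB97M-V/def2-TZVP; the move, -5.5 kcal/mol. For that change the class's median is +1.0 kcal/mol over 128 steps computed alike; eight of ten lie between -1.4 kcal/mol and +4.9 kcal/mol; this step lies under the lower end of that span. Here the allowance outweighs the class's median move, +1.0 kcal/mol; for a next step of this class computed alike, add the class's median to its barrier at B3LYP-D3(BJ)/def2-SVP and allow 3.9 kcal/mol either way for the barrier at ωB97M-V/def2-TZVP: eight of ten or more of the counted steps lay inside. Taken as it is, this step's barrier at B3LYP-D3(BJ)/def2-SVP misses the one at ωB97M-V/def2-TZVP by 5.5 kcal/mol; adding the median gives 74.1 kcal/mol and leaves 6.5 kcal/mol: outside the allowance; for this one step adding the median widens the miss. The 128 steps counted include this step.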